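The question is which bonds change in the step `C[Si](C)(C)[C:4]1=[CH:8][CH2:3][CH:6]=[CH:11][CH2:9]1>>C[Si](C)(C)[c:4]1[cH:8][cH:3][cH:6][cH:11][cH:9]1.[H][H]`, and what barrier it has. The step drawn here, read from left to right, is a loss of dihydrogen from a cyclohexa-1,4-diene to an arene.

A trimethylsilyl group sits on C4, bound through its silicon atom, and C4 is a ring carbon of the reactant `C[Si](C)(C)[C:4]1=[CH:8][CH2:3][CH:6]=[CH:11][CH2:9]1`. The ring has six carbon atoms, in the sequence C4, C8, C3, C6, C11, C9. The ring neighbours of C4 are C8, which carries one hydrogen, and C9, a methylene carbon that carries H9 and one further hydrogen. C3 is the other methylene carbon; it carries H3 and one further hydrogen. Two double bonds are drawn, C8-C4 and C11-C6. The silyl group stands on the first of these, while C6 and C11 each carry one hydrogen and no other group. Each methylene carbon is flanked by two carbons of the double bonds: C3 lies between C8 and C6, and C9 lies between C4 and C11.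

Two bonds break in this step, H3-C3 and C9-H9. One bond forms, H3-H9, between the two hydrogens that leave the ring, and it makes the dihydrogen molecule. Four ring bonds drawn as single in the reactant gain double-bond character: C3-C8, C3-C6, C4-C9 and C9-C11. The two drawn double bonds, C8-C4 and C11-C6, go down in bond order. The trimethylsilyl group itself stands on no list of change. What is new in the product `C[Si](C)(C)[c:4]1[cH:8][cH:3][cH:6][cH:11][cH:9]1` is its arene ring: C3 and C9 now bear one hydrogen each, and the silyl group stays on C4.

In this class one molecule passes through the saddle point; level, geometries and harmonic frequencies: B3LYP-D3(BJ)/def2-SVP, gas phase; both barriers count from the reactant at its lowest located minimum. Vibrations keep half a quantum each even at absolute zero: the zero-point energy; its change on the way to the saddle point goes into the barrier. A correction of -4.5 kcal/mol leads from 44.7 kcal/mol in electronic energy to 40.2 kcal/mol with zero-point energy. 74 reactions of the class are counted: their median correction is -4.6 kcal/mol, and four of five run from -5.0 kcal/mol to -4.4 kcal/mol. For a further reaction of the class: its electronic barrier less 4.6 kcal/mol, margin 0.4 kcal/mol: enough in at least four of five counted reactions. Here: 44.7 kcal/mol less 4.6 kcal/mol leaves 40.1 kcal/mol, against 40.2 kcal/mol computed: 0.1 kcal/mol apart, inside the margin.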